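The 3-cyanophenyl member: `CS[C:7](=[S:2])[O:6][c:8]1ccccc1-c1cccc(C#N)c1>>CS[C:7]([S:2][c:8]1ccccc1-c1cccc(C#N)c1)=[O:6]`. The methoxy member: `COc1cccc[c:8]1[O:6][C:7](SC)=[S:2]>>COc1cccc[c:8]1[S:2][C:7](SC)=[O:6]`.

One class holds both reactions shown: taken from left to right as drawn, either one is a 1,3 shift of an aryl group from oxygen to sulfur in O-aryl thiono compounds.

Both members share one working part: a benzene ring with its carbon C8, the atoms O6 and S2, and the carbon C7, which also carries a methylthio group. On the left-hand side of each reaction stands an aryl compound with C8 tied to O6, and with C7 holding S2 as a thiocarbonyl sulfur. On the right-hand side stands an isomer of it, with the ring on sulfur and with O6 as a carbonyl oxygen on C7. Reading across the arrow, the C8-S2 bond is new and the C8-O6 bond is gone. On C7, O6-C7 rises to a double bond and C7-S2 drops to a single bond.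

What differs is one group on the benzene ring. It stands on the ring carbon right beside C8, one atom away from the bonds that change, and it stands there on both sides of the arrow. In the 3-cyanophenyl member that group is a second benzene ring, joined by a single bond. The cyano group lies on this second ring, meta to the link. In the methoxy member the group is a methoxy group, joined through its oxygen atom.

Two reaction energies within 1.0 kcal/mol of each other are too close to call; otherwise the more negative one is named as the lower; the same structures, optimised at B3LYP-D3(BJ)/def2-SVP, are used for both kinds of energy, and the harmonic frequencies come from that level; either member's reaction energy is a difference between the reactant and the product, each at its lowest located minimum: right-hand side less left-hand side; what is compared throughout is the reaction energy at B3LYP-D3(BJ)/def2-SVP in the gas phase; in the zero-point-corrected energy each molecule's electronic energy is raised by the zero-point energy of its harmonic vibrations.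

Taken in electronic energy, the reaction energy is -12.2 kcal/mol in the 3-cyanophenyl member's case and -14.3 kcal/mol in the methoxy member's: a difference of 2.1 kcal/mol, and the methoxy member lies lower.

The reaction energies in the zero-point-corrected energy are -12.6 kcal/mol (the 3-cyanophenyl member) and -14.8 kcal/mol (the methoxy member): the methoxy member is lower in reaction energy by 2.2 kcal/mol.

Run the methoxy member's reaction forwards and the 3-cyanophenyl member's backwards, on paper: the energy of that exchange is the methoxy member's reaction energy less the 3-cyanophenyl member's.

The shifts from electronic energy to the zero-point-corrected energy are -0.4 kcal/mol (the 3-cyanophenyl member) and -0.5 kcal/mol (the methoxy member): the difference goes from -2.1 kcal/mol to -2.2 kcal/mol, a change of 0.1 kcal/mol.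

The count for this class covers 160 pairs built from 145 reactions: by size, reaction energies shift by 0.6 kcal/mol in the median and differences change by 0.1 kcal/mol; eight in ten differences change by no more than 0.1 kcal/mol; for the 60 pairs that can be ranked in electronic energy, the ranking in the zero-point-corrected energy is the same in 57, reversed in none and too close to call in 3; this pair was itself counted for the class.

For a pair of the class that was not counted, the difference in electronic energy is kept as the estimate in the zero-point-corrected energy, with 0.1 kcal/mol either way covering eight cases out of ten; of the 60 ranked pairs the ranking survives in 57; one reaction energy alone shifts by 0.6 kcal/mol in the median, at least double the 0.1 kcal/mol of a difference; the accuracy of the harmonic treatment is not what these counts test.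

Carried over unchanged, this pair's difference would be off by 0.1 kcal/mol, within the 0.1 kcal/mol allowed; the methoxy member stays the lower member, in electronic energy and in the zero-point-corrected energy.

How often such an estimate holds was counted on some computed cases of the class; for further cases it may hold less often.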